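`CCOC(=O)[N-:6]/[N+:4](C)=[N:3]/C.C[CH:7]=[CH2:5]>>CCOC(=O)[N:6]1[N:4](C)[N:3](C)[CH2:5][C@@H:7]1C`

`C/[N:3]=[N+:4](\C)[N-:6]C(=O)C(F)(F)F.C[CH:7]=[CH2:5]>>C[N:3]1[N:4](C)[N:6](C(=O)C(F)(F)F)[C@@H:7](C)[CH2:5]1`

Read from left to right, both reactions drawn here are of one class: each is a 1,3-dipolar cycloaddition of an azimine to an alkene.

In both the ethoxycarbonyl member and the trifluoroacetyl member, the alkene is propene and the azimine has the same chain of three nitrogen atoms. Propene is drawn with a double bond between C5, its terminal methylene carbon, and C7, the carbon that bears the methyl group. In the azimine, N3 carries a methyl group and is double-bonded to N4. N4 carries a second methyl group and the formal positive charge, while N6 is singly bonded to N4 and carries the formal negative charge. Two bonds form in each reaction: N3-C5 and N6-C7. No bond breaks: N3-N4 drops to a single bond, and C5-C7 drops to a single bond. The one group that is changed stands on N6, an atom that gains a bond. The ethoxycarbonyl member has the ethoxycarbonyl group there, the trifluoroacetyl member the trifluoroacetyl group, each joined to N6 through its carbonyl carbon. Each product is a saturated five-membered ring of three nitrogen atoms and two carbon atoms. In that ring N3, N4 and C7 each keep their methyl group, and N6 keeps the changed group.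

Both members' barriers are counted from the separated molecules; at 1.0 kcal/mol or less a gap counts as too close to call; each structure is the one optimised at B3LYP-D3(BJ)/def2-SVP, whatever the level of its energy; all barriers here are electronic energies in the gas phase.

At B3LYP-D3(BJ)/def2-SVP the calculation gives 4.0 kcal/mol for the ethoxycarbonyl member and 4.5 kcal/mol for the trifluoroacetyl member; the gap, 0.5 kcal/mol, is too close to call.

The ethoxycarbonyl member comes to a barrier of 11.0 kcal/mol at ωB97M-V/def2-TZVP, the trifluoroacetyl member to one of 12.6 kcal/mol: the ethoxycarbonyl member has the lower one, by 1.6 kcal/mol.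

With the change of level the ethoxycarbonyl member's barrier moves by +7.0 kcal/mol and the trifluoroacetyl member's by +8.1 kcal/mol; the gap between the two, counted as the trifluoroacetyl member's barrier less the ethoxycarbonyl member's, changes from +0.5 kcal/mol to +1.6 kcal/mol, by 1.1 kcal/mol.

Among 189 counted pairs that 162 reactions of the class form, a gap moves by 0.8 kcal/mol in the median where a barrier moves by 7.7 kcal/mol (sizes alone), and by 1.4 kcal/mol or less in eight pairs of ten; among the 117 pairs with a called gap at B3LYP-D3(BJ)/def2-SVP the order is the same at ωB97M-V/def2-TZVP for 91, the other way round for none and too close to call for 26; the count holds this pair too.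

When a further pair of the class is taken up, the gap at B3LYP-D3(BJ)/def2-SVP stands for the gap at ωB97M-V/def2-TZVP, give or take 1.4 kcal/mol in eight cases of ten; a barrier by itself moves by 7.7 kcal/mol in the median, at least twice as far as a gap (0.8 kcal/mol); the 1.4 kcal/mol comes from the spread of the gaps' moves and holds nothing of the error of either level.

With 1.1 kcal/mol, the move of this pair's gap lies within the 1.4 kcal/mol that eight of ten keep; and an order that cannot be called at B3LYP-D3(BJ)/def2-SVP is called at ωB97M-V/def2-TZVP: the lower barrier is the ethoxycarbonyl member's.

How often such an estimate holds was counted on some computed cases of the class; for further cases it may hold less often.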